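On the drawing `[H]/N=[CH:4]/[O:9]/[C:6](O)=[CH:1]\C>>[H]/N=[CH:4]/[CH:1](C)[C:6](O)=[O:9]`, the bond to make is C1-C4 and the bond to break is C4-O9. The steps classed with this one are steps that start from one molecule, taken from a public data set and computed anew; they share one pattern of bonds with it: a carbon-carbon bond forms, a carbon-oxygen bond breaks, a carbon-oxygen single bond becomes a double bond and a carbon-carbon double bond becomes a single bond. The sorting looks at the changing bonds and at which of them share an atom, at nothing beyond in the molecule; the members hold up to 10 non-hydrogen atoms.

The starting material is one open chain. At one end stands an imine with a hydrogen on its nitrogen; the imine carbon C4 carries one hydrogen and is tied through O9 to C6. C6 carries a hydroxyl group besides O9 and is double-bonded to C1, and C1 carries one hydrogen and a methyl group. The carbon that has to reach C4 is C1, the other end of the double bond from C6. C6-O9 rises to a double bond and C1-C6 drops to a single bond. At the saddle point the reacting atoms C1, C4, O9 and C6 form a ring of four atoms. The product is a carboxylic acid: C6 now bears O9 as its carbonyl oxygen next to the hydroxyl group, and C1 has four single bonds, to its hydrogen, the methyl group, C6 and the imine carbon C4.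

Electronic energies in the gas phase, barriers from the minimum at the reactant end of the path; both levels on geometries from B3LYP-D3(BJ)/def2-SVP. Between B3LYP/def2-SVP and B3LYP-D3(BJ)/def2-SVP this step's barrier moves by -1.2 kcal/mol: from 60.9 kcal/mol to 59.7 kcal/mol. In its class, 82 steps computed alike, the same change comes to -0.6 kcal/mol in the median and to between -1.8 kcal/mol and -0.1 kcal/mol in eight of ten: this step lies inside that span. A median move of -0.6 kcal/mol is less than the scatter around it: the allowance counts for more than the median; for a next step of this class computed alike, add the class's median to its barrier at B3LYP/def2-SVP and allow 1.2 kcal/mol either way for the barrier at B3LYP-D3(BJ)/def2-SVP: the sum lay that near in eight of ten or more of the steps counted. This step's own barriers, 60.9 kcal/mol at B3LYP/def2-SVP and 59.7 kcal/mol at B3LYP-D3(BJ)/def2-SVP, differ by 1.2 kcal/mol; once the median is added the distance is 0.6 kcal/mol (the sum: 60.3 kcal/mol): within the allowance. The 82 steps counted include this step.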